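The step under discussion is drawn as `C(CC[C@H]([C:8](=[CH2:9])C(O)=O)C(OC)=O)C[C@H](O)C.C1CCCC[CH:7]1>>C(CCC[C@H](O)C)[C@@H](C(OC)=O)[C:8]([CH2:9][CH:7]1CCCCC1)C(O)=O`. In the substrate, C8 carries a carboxylic acid group and is bonded to a methine carbon. That methine carbon bears the methyl ester group and a chain of four methylene groups, and the chain terminates in a carbon with a methyl and a hydroxyl group. C9, the other alkene carbon, carries two hydrogens. C7 is the radical carbon of the cyclohexyl radical, and it stands between two ring methylene groups.

In kind, the step is an attack of a carbon radical at the unsubstituted end of an alkene that bears a carbonyl group.

The drawn structures fix the bookkeeping. C9-C7 forms, no bond breaks, and C9-C8 turns into a single bond. In the product, the radical carbon is C8, which keeps its carboxylic acid group.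

The structures leave several matters open. How close are C7 and C9 in the transition state? How much has C9-C8 stretched there? How high does the barrier lie, and how does the product side compare in energy?

The double bond of the substrate shows C9-C8 at 1.33 Å at the path's reactant end. The transition state has C9-C7 of length 2.29 Å in the transition state and a C9-C8 distance of 1.36 Å in the transition state. Set beside these are a C9-C7 distance of 1.56 Å at the product end and a C9-C8 distance of 1.49 Å in the path's last minimum.

The remaining questions concern energy. For these, gas-phase free energy (1 atm, 298 K, low modes treated after Grimme) is meant, counted from the complex of the two partners. Behind energies and structures stands OrbMol v2 (a neural network potential).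

The addition of the cyclohexyl radical to the substrate has a barrier of 7.5 kcal/mol. For the step as a whole, the calculation finds a reaction energy that comes to -17.6 kcal/mol from the first minimum to the last. One arrangement and conformer of the partners was followed, and a lower one may exist. The potential approximates ωB97M-V/def2-TZVPD.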